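On seeing the structures, the forecaster thought of a shift of one carbon between two neighbouring ring atoms. The reaction is `C[C:6]1(C)C=N[N:7]=[C:4]1O>>[H]/[O+]=[C-:4]\[N:7]1N=C[C:6]1(C)C`. In the reactant `C[C:6]1(C)C=N[N:7]=[C:4]1O` the carbon C6 carries two methyl groups and is a member of a five-membered ring, where it is bonded to C4, the carbon that bears the hydroxy group. C4 in turn is joined by a double bond to the ring nitrogen N7. In the product `[H]/[O+]=[C-:4]\[N:7]1N=C[C:6]1(C)C` the ring has four members, and C4 stands outside it, attached to N7 and still bearing its oxygen. Two bonds change: C6-C4 breaks, and C6-N7 forms.

The forecaster reasoned that every part of this change would cost energy. It reasoned that the small ring, with its carbon-nitrogen double bond and its two adjacent nitrogens, should be a costly thing to build. The forecaster pictured C4 as a divalent carbene centre in the product, and it thought that donation from the hydroxy group and from N7 would temper the cost of that centre only in part. The two methyl groups on C6 were expected to support a partly cationic migrating carbon, yet the forecaster judged that this help could not pay for a small ring and a carbene at once. The forecaster concluded that the step should be strongly endothermic and that the barrier should be very high. From the endothermic course the forecaster inferred that the transition state should resemble the product. It pictured C6 in a bridging position tilted toward N7, and it expected the old bond to be well stretched and the new bond to be largely formed.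

The geometry comes first. In the optimised structures, the bond that is given up starts from a C6-C4 distance of 1.51 Å at the reactant end of the path, and the bond that is made ends at a C6-N7 distance of 1.53 Å at the product end of the path. Between these two end points lies the saddle point, where the migrating carbon is in contact with both of its partners. There the calculation finds a C6-N7 distance of 2.03 Å at the transition state. On the contact to nitrogen, the forecast of 1.80 Å for C6-N7 was 0.23 Å too short. The other contact of the migrating carbon shows a C6-C4 distance of 2.37 Å. The forecast of 2.10 Å for C6-C4 was 0.27 Å too short.

Distances alone do not tell how much bonding remains, and a second measure is needed for that question. For what follows, by bond order is meant the Wiberg bond order in the IAO basis, by charge the IAO charge, at B3LYP-D3(BJ)/def2-SVP. The saddle point has a bond order of 0.47 for C6-N7 at the transition state and a bond order of 0.21 for C6-C4. Counted against the product values, C6-N7 has covered 52% of the way to its product bond order, and C6-C4 has covered 83% of the way to its product bond order. The two figures combine into one: on average the two forming and breaking bonds stand at 68% of their change in bond order. As to where the saddle point lies along the path, the blind forecast that the transition state would be late holds: the saddle point is late. On the course of the path as a whole, the path runs in one stage.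

The charges on the three reacting atoms can be followed in the same way. The carbon that leaves the ring goes from C4 with a charge of 0.34 e at the reactant end of the path to C4 with a charge of 0.02 e at the transition state. The migrating carbon goes from C6 with a charge of -0.02 e at the reactant end of the path to C6 with a charge of 0.13 e at the transition state. The nitrogen goes from N7 with a charge of -0.28 e at the reactant end of the path to N7 with a charge of -0.18 e at the transition state.

What remains is the energy. A convention is fixed beforehand: energies are given in electronic energy at ωB97M-V/def2-TZVP//B3LYP-D3(BJ)/def2-SVP in the gas phase, unless something else is named, and a barrier is counted from the minimum at the reactant end of the path. The two minima are separated by a reaction energy in electronic energy between the minima at the two ends of the path at ωB97M-V/def2-TZVP//B3LYP-D3(BJ)/def2-SVP in the gas phase that comes to 60.9 kcal/mol. A second functional on the same geometries yields a barrier of 97.5 kcal/mol in electronic energy above the minimum at the reactant end of the path at M06-2X/def2-TZVP//B3LYP-D3(BJ)/def2-SVP in the gas phase. The climb to the saddle point comes out as a barrier of 95.6 kcal/mol in electronic energy above the minimum at the reactant end of the path at ωB97M-V/def2-TZVP//B3LYP-D3(BJ)/def2-SVP in the gas phase. Against this height, the blind forecast of 55.0 kcal/mol for the barrier in electronic energy above the minimum at the reactant end of the path at ωB97M-V/def2-TZVP//B3LYP-D3(BJ)/def2-SVP in the gas phase was 40.6 kcal/mol too low.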